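I read the drawing first: `CO[C:9]1=[CH:5][CH2:7][S:4][CH:2]=[CH:3]1>>CO/[C:9]([CH:5]=[CH2:7])=[CH:3]/[CH:2]=[S:4]`. A methoxy group sits on C9. C9 is double-bonded to C5 and single-bonded to C3. C7 is the saturated ring carbon, a methylene between C5 and S4. S4 also holds C2, and C2 is double-bonded to C3. The ring as drawn has six members.

As drawn, from left to right, this step is a six-electron ring opening of a 2H-thiopyran, in which the bond from sulfur to the saturated ring carbon breaks, to an open-chain thiocarbonyl compound with a cis middle double bond.

I do the bookkeeping now and commit to it. S4-C7 breaks. C7-C5 rises to a double bond. C9-C3 rises to a double bond. S4-C2 rises to a double bond. C5-C9 drops to a single bond. C3-C2 drops to a single bond. The methoxy group stays on C9.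

What would one expect from that? The forecaster reasoned that a carbon-sulfur double bond would repay the lost sigma bond poorly. It thought the new conjugation would do little to close that gap. So the forecaster expected the open chain to lie above the ring. It reasoned that this climb would push the barrier up. The forecaster thought the long carbon-sulfur bonds would ease the stretch and hold the barrier down.

Now I need an energy. Unless something else is named, an energy here is an electronic energy at ωB97M-V/def2-TZVP on geometries from B3LYP-D3(BJ)/def2-SVP in the gas phase and a barrier is counted from the reactant at its lowest located minimum.

How high is the saddle point? The calculation gives a 28.3 kcal/mol barrier in electronic energy above the reactant at its lowest located minimum at ωB97M-V/def2-TZVP//B3LYP-D3(BJ)/def2-SVP in the gas phase. The blind forecast of 30.0 kcal/mol for the barrier in electronic energy above the reactant at its lowest located minimum at ωB97M-V/def2-TZVP//B3LYP-D3(BJ)/def2-SVP in the gas phase turned out 1.7 kcal/mol too high, which counts as a hit.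

I go on from the bare electronic energy. Zero-point energy comes in next, and I get a 27.0 kcal/mol barrier in electronic energy with zero-point energy above the reactant at its lowest located minimum at ωB97M-V/def2-TZVP//B3LYP-D3(BJ)/def2-SVP in the gas phase. The enthalpy of activation is the difference in enthalpy between the saddle point and the reactant, with vibrational and thermal terms included. For that quantity I have a 27.1 kcal/mol barrier in enthalpy above the reactant at its lowest located minimum at ωB97M-V/def2-TZVP//B3LYP-D3(BJ)/def2-SVP in the gas phase. Free energy brings a 26.9 kcal/mol barrier in free energy (harmonic, 1 atm) above the reactant at its lowest located minimum at ωB97M-V/def2-TZVP//B3LYP-D3(BJ)/def2-SVP in the gas phase. Treating the low modes differently brings a 26.9 kcal/mol barrier in free energy (low modes after Grimme, 1 atm) above the reactant at its lowest located minimum at ωB97M-V/def2-TZVP//B3LYP-D3(BJ)/def2-SVP in the gas phase. Changing the standard state brings a 26.9 kcal/mol barrier in free energy (harmonic, 1 M) above the reactant at its lowest located minimum at ωB97M-V/def2-TZVP//B3LYP-D3(BJ)/def2-SVP in the gas phase. Both changes at once bring a 26.9 kcal/mol barrier in free energy (low modes after Grimme, 1 M) above the reactant at its lowest located minimum at ωB97M-V/def2-TZVP//B3LYP-D3(BJ)/def2-SVP in the gas phase.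

Now I keep the geometries and swap the method. On the geometries optimised at B3LYP-D3(BJ)/def2-SVP, the saddle point's and those of the minima on both sides, the barrier in electronic energy above the reactant at its lowest located minimum in the gas phase comes to 20.3 kcal/mol at B3LYP-D3(BJ)/def2-SVP, 19.5 kcal/mol at B3LYP-D3(BJ)/6-31G(d), 27.5 kcal/mol at M06-2X/def2-TZVP and 28.3 kcal/mol at ωB97M-V/def2-TZVP. I want each shift on its own. In electronic energy in the gas phase, the change from B3LYP-D3(BJ)/def2-SVP to M06-2X/def2-TZVP//B3LYP-D3(BJ)/def2-SVP raises the barrier, counted from the reactant at its lowest located minimum, by 7.2 kcal/mol. In electronic energy in the gas phase, the change from B3LYP-D3(BJ)/def2-SVP to B3LYP-D3(BJ)/6-31G(d)//B3LYP-D3(BJ)/def2-SVP moves the barrier, counted from the reactant at its lowest located minimum, by 0.8 kcal/mol: the two values count as about the same.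

I have one last question for the saddle point. Going from the gas phase to a conductor-like polarizable continuum model of acetonitrile at B3LYP-D3(BJ)/def2-SVP, in electronic energy, lowers the barrier, counted from the reactant at its lowest located minimum, by 1.1 kcal/mol. Going from the gas phase to a conductor-like polarizable continuum model of toluene at B3LYP-D3(BJ)/def2-SVP, in electronic energy, moves the barrier, counted from the reactant at its lowest located minimum, by 0.5 kcal/mol: the two values count as about the same. Going from the gas phase to the SMD (solvation model based on density) continuum model of toluene at B3LYP-D3(BJ)/def2-SVP, in electronic energy, moves the barrier, counted from the reactant at its lowest located minimum, by 0.5 kcal/mol: the two values count as about the same.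

Where does the step lead? The path ends with a 25.5 kcal/mol reaction energy in electronic energy between the minima at the two ends of the path at ωB97M-V/def2-TZVP//B3LYP-D3(BJ)/def2-SVP in the gas phase. I also note a 19.1 kcal/mol reaction energy in electronic energy between the minima at the two ends of the path at B3LYP-D3(BJ)/def2-SVP in the gas phase. I finish with a 15.1 kcal/mol reaction energy in electronic energy between the reactant and the product, each at its lowest located minimum at ωB97M-V/def2-TZVP//B3LYP-D3(BJ)/def2-SVP in the gas phase. The blind forecast of 13.0 kcal/mol for the reaction energy in electronic energy between the reactant and the product, each at its lowest located minimum at ωB97M-V/def2-TZVP//B3LYP-D3(BJ)/def2-SVP in the gas phase turned out 2.1 kcal/mol too low.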